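`CC/[CH:6]=[N+:1](/C)[O-:8].C[C:2]([N+](=O)[O-])=[CH2:5]>>CC[C@@H:6]1[N:1](C)[O:8][C@:2](C)([N+](=O)[O-])[CH2:5]1`

`C/[CH:6]=[N+:1](/C)[O-:8].C[C:2]([N+](=O)[O-])=[CH2:5]>>C[C@@H:6]1[N:1](C)[O:8][C@:2](C)([N+](=O)[O-])[CH2:5]1`

The two reactions shown share their class: either one, taken from left to right as drawn, is a 1,3-dipolar cycloaddition of a nitrone to an alkene.

One group separates the two structures: C6 carries an ethyl group in the ethyl member and a methyl group in the methyl member. On the left-hand side of each reaction stand two separate molecules. One is the nitrone, a chain of C6, N1 and O8, with a double bond from C6 to N1, a formal positive charge on N1, a formal negative charge on O8 and a methyl group on N1. The other is an alkene, the same molecule in both members: C2 bears a methyl group and a nitro group and is double-bonded to the methylene end C5. On the right-hand side stands one molecule with a ring of five atoms: C6, N1, O8, C2 and C5. The new bonds are C6-C5 and O8-C2. C6-N1 drops to a single bond, C5-C2 drops to a single bond, and the formal charges on N1 and O8 are gone. The changed group sits on C6, an atom whose bonds change: on the left-hand side on the carbon double-bonded to N1, on the right-hand side on the ring carbon joined to N1 and C5.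

The reaction energies compared are electronic ones, for the gas phase; structures are not part of the comparison: reactants and products are those optimised at B3LYP-D3(BJ)/def2-SVP for both levels; both reaction energies are defined alike: the difference between the separate, relaxed molecules of the two sides, with the left-hand side subtracted; lower means more negative or less positive, and a lower member is named only where the two differ by more than 1.0 kcal/mol. Taken at B3LYP-D3(BJ)/def2-SVP, the reaction energy is -32.2 kcal/mol in the ethyl member's case and -34.0 kcal/mol in the methyl member's; the difference comes to 1.8 kcal/mol, and the lower value belongs to the methyl member. The reaction energies at ωB97M-V/def2-TZVP are -35.8 kcal/mol (the ethyl member) and -38.1 kcal/mol (the methyl member); the methyl member's reaction energy is the lower of the two, by 2.3 kcal/mol. Subtracting the ethyl member's reaction energy from the methyl member's gives the energy of a formal exchange: the methyl member's reaction forwards, the ethyl member's backwards. From B3LYP-D3(BJ)/def2-SVP to ωB97M-V/def2-TZVP, -3.6 kcal/mol is the shift of the ethyl member's reaction energy and -4.1 kcal/mol that of the methyl member's; the difference between the two changes by 0.5 kcal/mol, from -1.8 kcal/mol to -2.3 kcal/mol. Within the class (278 counted pairs from 342 reactions), by size, reaction energies shift by 3.6 kcal/mol in the median and differences change by 0.8 kcal/mol; eight in ten differences change by no more than 1.7 kcal/mol; ranking is possible at B3LYP-D3(BJ)/def2-SVP for 191 pairs: at ωB97M-V/def2-TZVP the ranking comes out the same in 161, opposite in 1, too close to call in 29; this pair is part of that count. For one more pair from the class, carry the difference at B3LYP-D3(BJ)/def2-SVP over unchanged; eight times out of ten the difference at ωB97M-V/def2-TZVP lies within 1.7 kcal/mol of that; in 161 of the 191 ranked pairs the lower member stays the same; single reaction energies are shifted at least twice as much, 3.6 kcal/mol against 0.8 kcal/mol in the median; the counts compare one setting with the other and give no verdict on either level. In this pair the difference changes by 0.5 kcal/mol, within the rule's 1.7 kcal/mol; at B3LYP-D3(BJ)/def2-SVP as at ωB97M-V/def2-TZVP, the lower reaction energy belongs to the methyl member.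

How often such an estimate holds was counted on some computed cases of the class; for further cases it may hold less often.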